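`C([CH:2]=[O:4])/[CH:3]=[CH:8]\[OH:5].[H][H]`

Eight atoms make up the ring in which the bonds change at the saddle point: C2, O4, H5, O5, C8, C3, Ha and Hb. The two starting molecules are the enol aldehyde `O=CC/C=C\O` and dihydrogen `[H][H]`; the product is `O=CCCCO`. With labels the step reads `C([CH:2]=[O:4])/[CH:3]=[CH:8]\[OH:5].[H][H]>>C([CH2:2][OH:4])[CH2:3][CH:8]=[O:5]`.

Reading the drawn structures, the dihydrogen molecule is split: Hb-Ha breaks, C2-Hb forms at the aldehyde carbon, and C3-Ha forms at the alkene carbon. In the same step the enol hydrogen changes owner: O5-H5 breaks and O4-H5 forms. The old aldehyde bond C2-O4 drops to a single bond, giving the alcohol. The alkene bond C8-C3 drops to a single bond, and C8-O5 rises to a double bond, giving a new aldehyde at the other end of the chain. So one aldehyde is reduced while the enol becomes an aldehyde, all within one ring of reacting atoms.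

For somebody who wants to quote a barrier, two questions are open. How high is the climb at the level where the geometries were found? And how much does that number move when other levels are applied to those geometries?

A word on conventions: energies are given in electronic energy at B3LYP-D3(BJ)/def2-SVP in the gas phase, unless something else is named, and a barrier is counted from the separated molecules.

For the climb itself, on the geometries optimised at B3LYP-D3(BJ)/def2-SVP, the saddle point's and those of the minima on both sides, the barrier in electronic energy above the separated molecules in the gas phase comes to 35.6 kcal/mol at B3LYP-D3(BJ)/def2-SVP, 43.6 kcal/mol at M06-2X/def2-TZVP and 42.9 kcal/mol at ωB97M-V/def2-TZVP.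

Now the shifts against the geometry's own level, in the same order of levels. The calculation finds that going from B3LYP-D3(BJ)/def2-SVP to M06-2X/def2-TZVP//B3LYP-D3(BJ)/def2-SVP, in electronic energy in the gas phase, raises the barrier, counted from the separated molecules, by 8.0 kcal/mol. For the remaining level it finds that going from B3LYP-D3(BJ)/def2-SVP to ωB97M-V/def2-TZVP//B3LYP-D3(BJ)/def2-SVP, in electronic energy in the gas phase, raises the barrier, counted from the separated molecules, by 7.3 kcal/mol.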